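The forecaster thought of a methyl radical attacking a ring carbon on seeing this drawing: `C[c:4]1c(cc[c:5](Nc2ncc(o2)-c2ccccc2)[cH:9]1)-c1ncoc1.[CH3:1]>>c1ccc(-c2oc(N[C:5]3=CC=C(c4cocn4)[C:4]([C@@H:9]3[CH3:1])C)nc2)cc1`. What happens here is an addition of a small carbon radical to a carbon of a six-membered aromatic ring. C9 is the ring carbon with a hydrogen, set between C4, which carries a methyl group, and C5, which carries the amino nitrogen. The one bond that forms is C9-C1.

The forecaster reasoned that the ring would pay for giving up its aromatic character, so the step should have a barrier. It reasoned that the new carbon-carbon bond should pay that back overall. The transition state should therefore come early, with the methyl carbon well away from C9. The forecaster expected the odd electron in the product to spread over C4, C5 and the ring carbon para to C9. It reasoned that the nitrogen lone pair on C5 should help to spread that electron. The methyl group on C4 should add slight help as well. The forecaster thought the oxazolyl group would help little directly, but it should make the ring slightly poorer in electrons, which should suit a mildly nucleophilic methyl radical. The forecaster judged that the two substituents beside C9 should add only a small penalty. It assumed methyl attack on a bare benzene ring as its yardstick for the barrier. The extended conjugation and the amino group should bring the barrier a small step below that yardstick. An early transition state of this kind should also keep the forming C9-C1 bond long.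

Now for the calculation. The zero is the separated molecules, in gas-phase electronic energy. The origin of the geometries and energies is OrbMol v2, a neural network potential.

The computation yields a 7.0 kcal/mol barrier. The blind forecast of 7.5 kcal/mol for the barrier lay 0.5 kcal/mol too high. The step also carries a -17.2 kcal/mol reaction energy, between the isolated, relaxed molecules of both sides. A single initial conformer underlies the barrier.

Next come the ring bonds on either side of the attacked carbon. The drawn product has single bonds from C9 to both C4 and C5. The computed geometries have C4-C9 measuring 1.39 Å in the path's first minimum beside a C9-C5 distance of 1.39 Å at the path's start. Then come C4-C9 measuring 1.42 Å at the saddle point and C9-C5 measuring 1.42 Å at the transition state. Then, in turn, come C4-C9 measuring 1.51 Å at the end of the path and C9-C5 measuring 1.50 Å at the path's product end.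

That leaves the new bond, with C9-C1 measuring 1.55 Å at the path's product end, alongside C9-C1 measuring 2.18 Å at the saddle. The guess of 2.30 Å for C9-C1 turned out 0.12 Å too long. The potential was trained to match ωB97M-V in def2-TZVPD. To match DFT on similar steps, the energy of the separated reactants was raised by four tenths of a kcal/mol.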